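On seeing `C[C@H:7]([CH2:2][CH:1]=O)[O:8]N` set beside `[CH2:2]=[CH:7]C` and `N[O:8][CH:1]=O`, the forecaster thought of a four-centre fragmentation in which the formyl carbon moves from carbon to oxygen. As drawn, C1 is the aldehyde carbon, C2 the methylene carbon next to it, C7 the carbon that bears the methyl group, and O8 the oxygen that links C7 to the amino group. C1-O8 forms, C2-C1 breaks and C7-O8 breaks, and C7-C2 rises to a double bond in propene. The reacting atoms C7, C2, C1 and O8 close a ring of four atoms at the saddle point.

The forecaster reasoned that a rearrangement through such a ring, with no hydrogen atom to shuttle, should be intrinsically costly. It reasoned further that the aldehyde carbon would act as an electrophile and the oxygen with its amino group as a fair nucleophile. The resulting polarisation was expected to take something off the cost without removing it. On the energy balance, the forecaster argued that two single bonds would be exchanged for an ester linkage and a carbon-carbon double bond, so that the two ends of the path should lie close in energy. From that balance the forecaster concluded that the transition state should be central. For the geometry, the forecaster pictured both the new carbon-oxygen bond and the departing carbon-carbon bond as stretched beyond their equilibrium values yet still strongly interacting.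

The geometry comes first. In the optimised product the new bond ends as C1-O8 at 1.34 Å at the product end of the path, and the saddle point has C1-O8 at 1.61 Å at the transition state. For this contact, the forecast of 1.90 Å for C1-O8 was 0.29 Å too long. The carbon-carbon bond that gives up the formyl group starts as C2-C1 at 1.51 Å at the reactant end of the path and is found as C2-C1 at 1.87 Å at the transition state. The forecast of 2.00 Å for C2-C1 was 0.13 Å too long, which counts as a hit. The third bond of the ring, between C7 and the oxygen, goes from C7-O8 at 1.42 Å at the reactant end of the path to C7-O8 at 2.06 Å at the transition state.

How far each bond has come is a matter of bond orders; charges are IAO charges and bond orders are Wiberg bond orders in the IAO basis, at B3LYP-D3(BJ)/def2-SVP. By this count C1-O8 has made 58% of its change in bond order at the transition state, and C2-C1 has made 48% of its change in bond order. For the carbon-oxygen bond at C7, C7-O8 has made 73% of its change in bond order. Over the ring, the three forming and breaking bonds have made 60% of their change in bond order on average, and along the path the bonds change in one stage. As to where the saddle point lies between the two minima, the blind forecast that the transition state would be central holds: this is a central transition state.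

The remaining question is the height of the saddle point. As a convention, energies are given in electronic energy at ωB97M-V/def2-TZVP//B3LYP-D3(BJ)/def2-SVP in the gas phase, unless something else is named, and a barrier is counted from the minimum at the reactant end of the path. The two ends of the path are separated by a 1.7 kcal/mol reaction energy in electronic energy between the minima at the two ends of the path at ωB97M-V/def2-TZVP//B3LYP-D3(BJ)/def2-SVP in the gas phase. Single points with another functional give a barrier of 55.4 kcal/mol in electronic energy above the minimum at the reactant end of the path at M06-2X/def2-TZVP//B3LYP-D3(BJ)/def2-SVP in the gas phase. The calculation finds a barrier of 53.8 kcal/mol in electronic energy above the minimum at the reactant end of the path at ωB97M-V/def2-TZVP//B3LYP-D3(BJ)/def2-SVP in the gas phase. Against this value, the blind forecast of 55.0 kcal/mol for the barrier in electronic energy above the minimum at the reactant end of the path at ωB97M-V/def2-TZVP//B3LYP-D3(BJ)/def2-SVP in the gas phase was 1.2 kcal/mol too high, which counts as a hit.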